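I start from the drawing. The dipole is `C=C/[CH:5]=[N+:8](\[CH2-:2])C`. C2 is a bare methylene end, C5 carries a vinyl group, and N8 in the middle carries a methyl group. The partner is an alkene with one group on it: `C=CC(N)=O` in the carbamoyl member, `C=C[Se]C` in the methylseleno member. I write out both reactions. The carbamoyl member is `C=C/[CH:5]=[N+:8](/C)[CH2-:2].NC(=O)[CH:1]=[CH2:6]>>C=C[C@H:5]1[N:8](C)[CH2:2][C@@H:1](C(N)=O)[CH2:6]1`. The methylseleno member is `C=C/[CH:5]=[N+:8](/C)[CH2-:2].C[Se][CH:1]=[CH2:6]>>C=C[C@H:5]1[N:8](C)[CH2:2][C@@H:1]([Se]C)[CH2:6]1`. Two bonds form, C5-C6 and C2-C1, and a ring of five atoms closes. That ring holds C5, N8, C2, C1 and C6. The one change is the group on C1. So the change sits right on an atom that gains a bond. C6, its neighbour, is a bare methylene end in both members.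

What would the structures lead one to expect? The forecaster reasoned that this ylide would be an electron-rich nucleophilic dipole. Such a dipole should react fastest with an electron-poor alkene. It reasoned that the carbamoyl group would pull density out of the double bond and lower the empty orbital of the alkene. The forecaster thought the methylseleno group would donate weakly through the lone pairs of selenium. It judged that this alkene would stay close to unactivated. The carbamoyl member should therefore have the lower barrier. The forecaster guessed a size for the gap as well.

The setting, unless another is named: electronic energy, ωB97M-V/def2-TZVP//B3LYP-D3(BJ)/def2-SVP, the gas phase; a barrier is measured from the separated molecules. The members are compared by their exo transition states, and the endo ones are left out. Now the order of the two barriers. The blind forecast that the carbamoyl member would have the lower barrier holds: the barrier in electronic energy above the separated molecules at ωB97M-V/def2-TZVP//B3LYP-D3(BJ)/def2-SVP in the gas phase for the methylseleno member, -0.2 kcal/mol, is higher than that for the carbamoyl member, -4.9 kcal/mol. Then the size of the gap. The blind forecast of 6.0 kcal/mol for the gap by which the carbamoyl member would lie below the other, both barriers taken in electronic energy above the separated molecules at ωB97M-V/def2-TZVP//B3LYP-D3(BJ)/def2-SVP in the gas phase, came out 1.3 kcal/mol too large, which counts as a hit. Going from the carbamoyl group to the methylseleno group on C1, the barrier in electronic energy above the separated molecules at ωB97M-V/def2-TZVP//B3LYP-D3(BJ)/def2-SVP in the gas phase of the methylseleno member lies 4.7 kcal/mol above that of the carbamoyl member.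

Now the transition states. I need the convention for what I read there: by bond order is meant the Wiberg bond order in the IAO basis, by charge the IAO charge, at B3LYP-D3(BJ)/def2-SVP. The group stands on C1. The bond to ask about next is C2-C1. C2-C1 at the transition state of the carbamoyl member, 2.46 Å, is longer than that bond at the transition state of the methylseleno member, 2.39 Å. Now the other new bond, C5-C6, at the methylene end of the alkene. C5-C6 at the transition state of the methylseleno member, 2.45 Å, is longer than that bond at the transition state of the carbamoyl member, 2.36 Å. How evenly do the two bonds move in each member? I take the carbamoyl member alone. At the transition state of the carbamoyl member, C5-C6 and C2-C1 are about equally far along. I take the methylseleno member alone. At the transition state of the methylseleno member, C2-C1 and C5-C6 are about equally far along. And where on the path do these saddle points sit? The transition state is early in both members.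

Next the charges. C1 carries the changed group, and I look there. The charge on C1 at the transition state of the carbamoyl member, -0.22 e, is more positive than that at the transition state of the methylseleno member, -0.30 e. C2 is the atom it bonds to. The charge on C2 at the transition state of the methylseleno member, -0.27 e, is more negative than that at the transition state of the carbamoyl member, -0.24 e. I check the other two ring carbons, C5 and C6. The two members are about the same in the charge on C5 and the charge on C6, all at the transition state.

Then I go to where the step ends, the closed ring. The reaction energy in electronic energy between the separate, relaxed molecules of the two sides at ωB97M-V/def2-TZVP//B3LYP-D3(BJ)/def2-SVP in the gas phase for the carbamoyl member, -71.3 kcal/mol, is lower than that for the methylseleno member, -68.4 kcal/mol.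

One question remains. How does the C5-C6 distance at the transition state go with the barrier in this pair?

In this pair the lower barrier in electronic energy above the separated molecules at ωB97M-V/def2-TZVP//B3LYP-D3(BJ)/def2-SVP in the gas phase goes with the shorter C5-C6 distance at the transition state.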